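I begin with what the forecaster could see: the structures, the bonds that change, the level and the medium. It could see no number of the calculation. I take the same seat and read the drawing.

The step as drawn: `[c:9]1([O-:2])c(=O)c(CN2CCCCC2)c[nH]c1C.c1(F)ccc(cc1)[CH2:1][Br:4]>>C1N(Cc2c[nH]c(C)[c:9]([O:2][CH2:1]c3ccc(cc3)F)c2=O)CCCC1.[Br-:4]`.

The step is an SN2 attack on an alkyl halide by an aryloxide.

C9 is a ring carbon of the substrate. It bears O2, and O2 carries the negative charge. C9 stands between the carbonyl carbon and the ring carbon with the methyl group. C1 is the methylene carbon of the fluorobenzyl bromide. It is bonded to Br4 and to the ring with the fluorine. Two bonds matter most in the drawing: O2-C1 forms and C1-Br4 breaks.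

Now the forecast. The forecaster pictured O2 attacking C1 from the back with Br4 leaving. It expected the charge on O2 to spread into the ring and, mistakenly, onto the neighbouring carbonyl oxygen (resonance carries that charge to the ring carbon with the methyl group, but not into the cross-conjugated carbonyl). It reasoned that this spreading would soften O2 and raise the barrier. It expected the ring on C1 to work the other way. The forecaster thought the partners would give up part of their attraction to reach a collinear arrangement of O2, C1 and Br4. It guessed a value for the barrier from these effects. It expected the benzylic centre to give long distances for both changing bonds at the saddle point. It guessed one length each for O2-C1 and C1-Br4.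

I leave the forecast there and turn to the calculation.

Behind both geometries and energies stands a neural network potential, OrbMol v2.

For the energies, gas-phase free energy (Grimme's treatment of low modes, 298 K, 1 atm) is meant, measured from the partners' complex, unless noted.

How high is the step? The computation shows a barrier of 9.0 kcal/mol. The path started from a single initial conformer.

The blind forecast of 12.0 kcal/mol for the barrier lies 3.0 kcal/mol over the calculated value.

Now the bonds themselves. One note comes before I use any bond order: bond orders (Wiberg) and charges were taken from GFN2-xTB. The calculation assigns a bond order of 0.27 for O2-C1 in the transition state, a bond order of 0.50 for C1-Br4 and a bond order of 1.32 for C9-O2.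

Next, the lengths, one bond at a time. I take the bond that breaks. The optimised structure has C1-Br4 measuring 1.99 Å at the path's reactant end. The second figure for this bond is C1-Br4 measuring 2.41 Å at the saddle point.

The forecast of 2.35 Å for C1-Br4 is 0.06 Å shorter than the calculated value.

The bond that forms gets the same treatment. The computed structure shows O2-C1 of length 1.43 Å at the product end of the path. The second figure for this bond is O2-C1 measuring 2.10 Å in the transition state.

The forecast of 2.00 Å for O2-C1 is 0.10 Å shorter than the calculated value. The potential approximates ωB97M-V in def2-TZVPD.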